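Problem. The reactant `CC(=O)C(=O)NO` splits into `CC=O` and `O=C=NO` according to `C[C:9](=O)[C:2](=O)[NH:7]O>>C[CH:9]=O.O=[C:2]=[N:7]O`. How high is the barrier, and which of the bonds C2-C9 and C9-H7 is further along at the transition state? For the convention of the answer, the level is B3LYP-D3/TZVP in the gas phase and the energies are given in electronic energy, unless something else is named; a barrier is counted from the reactant as the data set optimised it on its own. The energies are the RGD1 data set's own, at B3LYP-D3/TZVP; the set assigned the saddle point to this reaction with a trained classifier and reports no path followed from it at a DFT level; bond orders and charges are ours, at B3LYP-D3(BJ)/def2-SVP on the data set's geometries.

Solution. The drawn structures name the bonds. In the reactant C9 is the ketone carbon, which bears the methyl group, and it is bonded to the amide carbon C2. C2 is bonded to N7, and N7 holds a hydroxyl group and H7. In the products the former H7 stands on C9, which has become the aldehyde carbon, while C2 and N7 belong to the second fragment. Between the two pictures C9-H7 forms, N7-H7 breaks and C2-C9 breaks. The bond N7-C2 is drawn single in the reactant and double in the product, so N7-C2 rises to a double bond. The reacting atoms C9, C2, N7 and H7 close a ring of four atoms at the saddle point.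

What would a solver expect from this ring? The forecaster reasoned that a hydrogen shift in a four-membered arrangement should be costly, because the hydrogen would lie between two heavy atoms that could not overlap well with it. The forecaster argued that the breaking bond between the two carbonyl carbons would have to rehybridise into the cumulated double bonds of the product. The forecaster thought that the ketone oxygen would let C9 accept the hydrogen and that the hydroxyl group on N7 would acidify it slightly. The forecaster judged that the enforced geometry should outweigh these helps, and it expected a barrier above the values usual for pericyclic steps. For the geometry, the forecaster pictured the hydrogen roughly equally shared between N7 and C9, with both of its bonds expected to be stretched.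

The height of the saddle point is the question that comes next. The calculation gives an 80.3 kcal/mol barrier in electronic energy at B3LYP-D3/TZVP in the gas phase (above the reactant as the data set optimised it on its own). On this height, the blind forecast of 58.0 kcal/mol for the barrier in electronic energy at B3LYP-D3/TZVP in the gas phase (above the reactant as the data set optimised it on its own) came out 22.3 kcal/mol too low. For the two product molecules the calculation gives a reaction energy of 29.3 kcal/mol in electronic energy at B3LYP-D3/TZVP in the gas phase (between the molecules of the two sides, each as the data set optimised it on its own). The back reaction of aldehyde and cumulene has a reverse barrier of 51.0 kcal/mol in electronic energy at B3LYP-D3/TZVP in the gas phase (above the separate products, each as the data set optimised it on its own).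

Where does the hydrogen stand in the ring? The calculated geometry shows C9-H7 at 1.45 Å and N7-H7 at 1.27 Å and C2-C9 at 2.16 Å at the transition state. For the new bond to carbon, the forecast of 1.40 Å for C9-H7 came out 0.05 Å too short, which counts as a hit. For the bond to nitrogen, the forecast of 1.30 Å for N7-H7 came out 0.03 Å too long, which counts as a hit.

How far has each bond come? Here by bond order is meant the Wiberg bond order in the IAO basis, by charge the IAO charge, at B3LYP-D3(BJ)/def2-SVP on the data set's geometries. The calculation gives a C9-H7 bond order of 0.34 at the transition state, an N7-H7 bond order of 0.42 and a C2-C9 bond order of 0.27. The fourth bond of the ring shows an N7-C2 bond order of 1.52. Expressed as shares of the change between reactant and product, C2-C9 has made 71% of its change in bond order, and C9-H7 has made 38% of its change in bond order. For the bond to nitrogen, N7-H7 has made 51% of its change in bond order. On the two bonds that the problem asks about: C2-C9 is further along than C9-H7 at the transition state. Over the whole ring, on average the three forming and breaking bonds stand at 53% of their change in bond order at the transition state, and this is a central transition state.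

The answer: a barrier of 80.3 kcal/mol in electronic energy at B3LYP-D3/TZVP in the gas phase (above the reactant as the data set optimised it on its own); C2-C9 further along than C9-H7 at the transition state.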